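`[CH:8]#[N+:5][NH-:1].C1CC1[C:6]#[CH:9]`

Which bonds have to be made and broken among N1, N5, C6, C8 and C9 in `[CH:8]#[N+:5][NH-:1].C1CC1[C:6]#[CH:9]>>C1CC1[c:6]1[nH:1][n:5][cH:8][cH:9]1`?

The step drawn here, read from left to right, is a 1,3-dipolar cycloaddition of a nitrile imine to an alkyne.

What are the two reactants? The nitrile imine is a chain of three heavy atoms: C8 carries one hydrogen and a triple bond to N5, N5 bears the formal positive charge, and N1, single-bonded to N5, bears one hydrogen and the formal negative charge. The alkyne has the triple bond C9-C6; C9 is its terminal carbon with one hydrogen, and C6 carries a cyclopropyl group.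

What is new on the product side? Two bonds form: C8-C9 and N1-C6. No bond breaks as drawn; the triple bonds C8-N5 and C9-C6 stand in the product as ring bonds.

What is the product? It is a pyrazole, a five-membered ring of N1, N5, C8, C9 and C6 with no formal charges. In it, the hydrogen-bearing N1 stands next to the cyclopropyl-bearing C6.

One set of geometries, optimised at B3LYP-D3(BJ)/def2-SVP, serves both levels; reaction energies are differences between the separate, relaxed molecules of the two sides; electronic energies in the gas phase are used throughout. The reaction energy of this step is -107.7 kcal/mol at M06-2X/def2-TZVP, -110.9 kcal/mol at ωB97M-V/def2-TZVP: a shift of -3.2 kcal/mol. Over 384 counted steps of this class, the shift has its median at -4.0 kcal/mol; -5.1 kcal/mol to -3.1 kcal/mol holds eight of ten; among those counted, this step lies inside that span. For a further step in this class, its reaction energy at M06-2X/def2-TZVP less 4.0 kcal/mol stands for the one at ωB97M-V/def2-TZVP; the margin is 1.1 kcal/mol, as far as that span reaches from the median; the margin is on the shift between the two levels alone, not on how accurate either level is. Worked on this step, -107.7 kcal/mol less 4.0 kcal/mol makes -111.7 kcal/mol; at ωB97M-V/def2-TZVP the calculation gives -110.9 kcal/mol; the difference, 0.8 kcal/mol, is inside the margin.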